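`C[N+:2](=[CH2:1])[N-:8]C(=O)C(F)(F)F.CCC[CH:3]=[CH2:7]>>CCC[C@@H:3]1[CH2:1][N:2](C)[N:8](C(=O)C(F)(F)F)[CH2:7]1`

`C[N+:2](=[CH2:1])[N-:8]C(=O)C(F)(F)F.COC[CH:3]=[CH2:7]>>COC[C@@H:3]1[CH2:1][N:2](C)[N:8](C(=O)C(F)(F)F)[CH2:7]1`

As drawn, from left to right, either reaction is a 1,3-dipolar cycloaddition of an azomethine imine to an alkene.

Both reactions use one and the same azomethine imine, and each alkene has a methylene end and one group on its other carbon. In the azomethine imine, C1 is a methylene carbon double-bonded to N2. N2 carries a methyl group and a formal plus charge. N8, bonded to N2, carries a formal minus charge and a trifluoroacetyl group. Each alkene has its double bond between C3 and C7: C7 is the methylene end, and C3 holds one hydrogen and the group that varies. Two bonds form in each reaction, C1-C3 and N8-C7. C1-N2 drops to a single bond, and C3-C7 drops to a single bond. The bond between the two nitrogens stays, and the drawn product has no formal charges. In the propyl member the group on C3 is a straight chain of three carbons. In the methoxymethyl member the group on C3 is a methylene carbon bearing a methoxy group, with its ether oxygen one atom out from C3. In both members this group sits directly on an atom that gains a bond, and none of its own bonds changes. Each product is a saturated five-membered ring of three carbons and two neighbouring nitrogens. One nitrogen keeps the methyl group, the other keeps the trifluoroacetyl group, and one ring carbon bears the propyl or the methoxymethyl group.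

Every barrier below is computed at B3LYP-D3(BJ)/def2-SVP in the gas phase; both kinds of energy are computed on one set of geometries, optimised at B3LYP-D3(BJ)/def2-SVP, with the harmonic frequencies from there; a barrier means, for both members, the height above the separated molecules; at 1.0 kcal/mol or less a gap counts as too close to call; zero-point-corrected means that the zero-point energy of the harmonic vibrations is added to the electronic energy.

The barriers in electronic energy are 5.9 kcal/mol for the propyl member and 2.1 kcal/mol for the methoxymethyl member; the methoxymethyl member's is the lower by 3.8 kcal/mol.

The propyl member's barrier stands at 7.4 kcal/mol and the methoxymethyl member's at 3.8 kcal/mol in the zero-point-corrected energy, a gap of 3.6 kcal/mol with the methoxymethyl member as the lower.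

Going from electronic energy to the zero-point-corrected energy, the barrier of the propyl member moves by +1.5 kcal/mol, that of the methoxymethyl member by +1.7 kcal/mol; the methoxymethyl member's barrier less the propyl member's makes a gap of -3.8 kcal/mol before the change and of -3.6 kcal/mol after, a move of 0.2 kcal/mol.

For the 66 pairs counted in this class, which 96 reactions make up, a barrier's move has a median size of 1.6 kcal/mol, a gap's move one of 0.2 kcal/mol, and eight of ten gaps move by no more than 0.4 kcal/mol; counted over the 42 pairs whose gap is called in electronic energy: the same order in the zero-point-corrected energy in 42, the other order in none, too close to call in none; this pair is one of those counted.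

When a further pair of the class is taken up, the gap in the zero-point-corrected energy is usually found within 0.4 kcal/mol of the gap in electronic energy; a barrier by itself moves by 1.6 kcal/mol in the median, at least twice as far as a gap (0.2 kcal/mol); what is counted is what the change of the kind of energy does to a pair's gap, not the error of the harmonic treatment.

This pair's own move of the gap, 0.2 kcal/mol, lies within the 0.4 kcal/mol that covers eight cases of ten; and the order stands: the lower barrier is the methoxymethyl member's in electronic energy and in the zero-point-corrected energy.

How often such an estimate holds was counted on some computed cases of the class; for further cases it may hold less often.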